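I begin where the forecaster began. The forecaster pictured a four-centre group transfer, in which the formyl group would shift from its nitrogen to the imine carbon. The forecaster reasoned that the forming and breaking bonds would have to share a small ring. It reasoned that the orbitals in such a ring would be poorly aligned. The forecaster thought that the delocalisation of the lone pair on the formyl nitrogen would be given up as that nitrogen detaches from the formyl carbon. In the forecaster's view the imine nitrogen would be only a weak nucleophile. It thought that the two methyl groups would get in the formyl group's approach. It thought that the carbonyl oxygen on the migrating carbon would give only weak help. The forecaster concluded that the barrier should stand above that of a simple carbonyl addition.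

On geometry, the forecaster expected a symmetric picture. It reasoned that the overall energy change should be small, so the transition state should be central. The forecaster thought that the breaking bond would be stretched beyond its reactant length. It expected the nitrogen-nitrogen contact to be partly made, and it thought that the imine lone pair would drive that contact.

Now I read the structures myself. The reactants are `C[C:7](C)=[NH:5]` and `NC(=O)[NH:2][CH:1]=O`. The product is `C[C:7](C)([NH:5][NH:2]C(N)=O)[CH:1]=O`. C7 is the imine carbon and carries two methyl groups. N5 is the imine nitrogen. N2 sits between the urea carbonyl and the formyl carbon C1. I commit to the bond list. C7-C1 forms. N5-N2 forms. N2-C1 breaks. C7-N5 drops to a single bond. The four reacting atoms make a ring of four at the saddle point.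

How long are the three bonds there? The calculation gives lengths of 1.75 Å for C7-C1 and 1.95 Å for N5-N2 and 1.70 Å for N2-C1 at the transition state.

Next I ask how much bonding each contact carries. A convention is needed: the bond orders are of Wiberg's kind, in the IAO basis and the charges are IAO charges, at B3LYP-D3(BJ)/def2-SVP on the data set's geometries. The calculation gives a C7-C1 bond order of 0.62 at the transition state, beside an N2-C1 bond order of 0.64. For the two forming bonds, the bond order of N5-N2 at the transition state, 0.47, is smaller than that of C7-C1, 0.62. The former double bond shows a C7-N5 bond order of 1.21 at the transition state.

How far has each bond come? On the carbon-carbon bond: C7-C1 stands at 66% of its change in bond order. On the other two: N5-N2 stands at 46% of its change in bond order, and N2-C1 stands at 44% of its change in bond order. Over the whole set, on average the three forming and breaking bonds stand at 52% of their change in bond order. The calculation also gives a synchronicity of 0.87 at the transition state.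

Now the energies. For these, the level is B3LYP-D3/TZVP in the gas phase and the energies are given in electronic energy, unless something else is named; a barrier is counted from the separate reactants, each as the data set optimised it on its own. The RGD1 data set reports no path followed from this saddle point at a DFT level; it assigned the saddle point to this reaction with a trained classifier; the energies, at B3LYP-D3/TZVP, are the set's own, and the bond orders and charges are ours, at B3LYP-D3(BJ)/def2-SVP on the set's geometries. The climb comes out as an 83.4 kcal/mol barrier in electronic energy at B3LYP-D3/TZVP in the gas phase (above the separate reactants, each as the data set optimised it on its own). Between the two sides the calculation gives a 26.6 kcal/mol reaction energy in electronic energy at B3LYP-D3/TZVP in the gas phase (between the molecules of the two sides, each as the data set optimised it on its own). At this level the calculation puts the reaction further uphill than the forecaster's guess of a small overall energy change. For the way back it gives a 56.8 kcal/mol reverse barrier in electronic energy at B3LYP-D3/TZVP in the gas phase (above the product as the data set optimised it on its own).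

I go through the verdicts one by one. On the position of the saddle point: the blind forecast that the transition state would be central holds: the saddle point is central. On the nitrogen-nitrogen distance: the blind forecast of 1.85 Å for N5-N2 at the transition state came out 0.10 Å too short, which counts as a hit. On the breaking bond: the forecast of 1.95 Å for N2-C1 came out 0.25 Å too long. On the barrier: the blind forecast of 46.0 kcal/mol for the barrier in electronic energy at B3LYP-D3/TZVP in the gas phase (above the separate reactants, each as the data set optimised it on its own) came out 37.4 kcal/mol too low.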